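Let us read the reactant `C[CH:2](C)/[C:7](O)=[CH:3]\[CH:9](N)[OH:8]` as it stands on the board. C9 carries an amino group and the hydroxyl oxygen O8, which bears H8. C9 is bonded to C3, the alkene carbon, and C3 is doubly bonded to C7. C7 carries a hydroxyl group of its own and the isopropyl carbon C2, which has two methyl groups and nothing else of note. On the other side of the arrow we draw three molecules: `NC=O`, `CCC` and `C#CO`.

Which bonds have to change? C2-H8 forms. O8-H8 breaks, C9-C3 breaks, and C2-C7 breaks. In the drawn structures C9-O8 rises to a double bond. The alkene pair goes from double to triple in the drawing. Counting H8, O8, C9, C3, C7 and C2, the reacting atoms close a ring of six.

Before we look at any number, let us hear a forecaster who saw only these drawings. The forecaster reasoned that the amino group on C9 favours building the carbonyl, so that this part of the ring should collapse readily and expel C3. It reasoned that C2 is a secondary alkyl carbon with nothing to help it carry negative charge, so that it should be a poor place to receive the hydrogen. The forecaster concluded that C2-C7 would be stretched but not much broken at the saddle point, while C9-C3 would be the more advanced of the two. On the height, the forecaster argued that two carbon-carbon bonds and an oxygen-hydrogen bond would be given up for a weaker set of new bonds, and it expected a barrier above that of ordinary fragmentations of this ring type.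

Now the saddle point itself. The hydrogen sits between its two partners, and the calculation gives C2-H8 measuring 1.21 Å at the transition state and O8-H8 measuring 1.54 Å. For the two carbon-carbon bonds the calculation finds that C2-C7 at the transition state, 2.49 Å, is longer than C9-C3, 1.62 Å. On C9-C3: the blind forecast of 2.15 Å for C9-C3 at the transition state was 0.53 Å too long. On C2-C7: the forecast of 1.95 Å for C2-C7 was 0.54 Å too short.

Lengths are one measure; how far has each bond changed? A word on definitions: bond orders are Wiberg bond orders in the IAO basis and charges are IAO charges, at B3LYP-D3(BJ)/def2-SVP on the data set's geometries. For the isopropyl bond the calculation says that C2-C7 has made 79% of its change in bond order at the transition state, and for the bond at the amino carbon that C9-C3 has made 20% of its change in bond order. On these two bonds: the blind forecast that C9-C3 would be further along than C2-C7 at the transition state does not hold: at the transition state, C2-C7 is further along than C9-C3. For the hydrogen, O8-H8 has made 78% of its change in bond order at the transition state, and C2-H8 has made 69% of its change in bond order. Where does the charge sit on the carbon that receives it? The calculation puts a charge of -0.19 e on C2 and a charge of 0.20 e on H8. Over the whole ring, the four forming and breaking bonds have made 61% of their change in bond order on average, and the transition state is late.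

Only now do we ask how high this is, and for that we fix our convention: unless something else is named, an energy here is an electronic energy at B3LYP-D3/TZVP in the gas phase, and a barrier is counted from the reactant as the data set optimised it on its own. The energies are the RGD1 data set's own, at B3LYP-D3/TZVP; the set assigned the saddle point to this reaction with a trained classifier and reports no path followed from it at a DFT level; bond orders and charges are ours, at B3LYP-D3(BJ)/def2-SVP on the data set's geometries. The calculation gives a barrier in electronic energy at B3LYP-D3/TZVP in the gas phase (above the reactant as the data set optimised it on its own) that comes to 104.3 kcal/mol. On the height: the blind forecast of 55.0 kcal/mol for the barrier in electronic energy at B3LYP-D3/TZVP in the gas phase (above the reactant as the data set optimised it on its own) was 49.3 kcal/mol too low. Comparing the two sides of the arrow, the calculation gives a reaction energy of 42.2 kcal/mol in electronic energy at B3LYP-D3/TZVP in the gas phase (between the molecules of the two sides, each as the data set optimised it on its own). For the way back, with three molecules to bring into one ring, it gives a reverse barrier of 62.1 kcal/mol in electronic energy at B3LYP-D3/TZVP in the gas phase (above the separate products, each as the data set optimised it on its own).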